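The question is this: in the step `CC(C)[C:9]1=[C:8](Cl)[CH2:4][O:6][C:3](=O)[CH2:7]1>>CC(C)[C:9]([C:8](Cl)=[CH2:4])=[CH2:7].O=[C:3]=[O:6]`, which bonds change, in what sequence, and how high is the barrier?

C9 carries the isopropyl group and is double-bonded to C8, which carries the chlorine. C4 is a methylene group joined to C8 and to the ring oxygen O6. C3 is the carbonyl carbon: it is bonded to O6, to its carbonyl oxygen and to C7. C7 is a second methylene group, and it is joined to C9. The reactant `CC(C)C1=C(Cl)COC(=O)C1` is a six-membered ring.

Reading the two sides of the arrow against each other settles which bonds are involved. Two bonds break: C7-C3 and C4-O6. C7-C9 rises to a double bond, and so does C8-C4. O6-C3 rises to a double bond as well, and C9-C8 drops to a single bond. The carbons C4, C8, C9 and C7 remain as the chain of the diene `[CH2:4]=[C:8](Cl)[C:9](=[CH2:7])C(C)C`, with the chlorine still on C8 and the isopropyl group still on C9. The atoms C3 and O6 leave with the carbonyl oxygen as `O=C=O`.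

As drawn, from left to right, this step is a retro-hetero-Diels-Alder loss of carbon dioxide from a 3,6-dihydro-2-pyranone to a diene.

From the structures alone, the forecaster pictured the ring splitting in a single stage through one transition state and no intermediate. The two breaking bonds were not expected to be equivalent. The forecaster argued that C4-O6 was the more polar bond and the easier one to stretch. It reasoned that the oxygen end could carry partial negative charge as that bond lengthened. It expected C4 to gain allylic character through the neighbouring double bond. It thought the chlorine on C8 would help to soften the developing charge at the carbon end, which is probably mistaken, since a chlorine on the middle carbon of an allyl unit mainly withdraws electron density. The forecaster judged C7-C3 to be a plain carbon-carbon sigma bond that should lag. C4-O6 was therefore expected to lead and C7-C3 to follow.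

For the height of the barrier, the forecaster reasoned that both bonds were real sigma bonds. It thought the gain from the conjugated diene and from carbon dioxide would come only past the barrier. It expected the isopropyl and chloro substituents to give some stabilisation of the forming diene, and it guessed a figure from these considerations. The forecaster pictured the transition state roughly midway, with the carbon-oxygen bond stretched and the carbon-carbon bond partly lengthened. It concluded that the transition state would be central.

Now the path itself. Unless something else is named, an energy here is an electronic energy at B3LYP-D3(BJ)/def2-SVP in the gas phase, and a barrier is counted from the minimum at the reactant end of the path. Throughout, charges are IAO charges and bond orders are Wiberg bond orders in the IAO basis.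

The two breaking bonds are the thing to look at on the climb, one on each side of the ring. In the calculation, at 26% of the stretch of the path in which the bonds change the electronic energy at B3LYP-D3(BJ)/def2-SVP in the gas phase is 30.1 kcal/mol above the minimum at the reactant end of the path, with C7-C3 at 1.57 Å (bond order 0.89), C4-O6 at 1.90 Å (0.66).

Where does the transition state lie? The transition state lies at 52% of the stretch of the path in which the bonds change. The blind forecast that the transition state would be central holds: judged by how far the bond changes have come, the transition state is central.

How high is that saddle point? The calculation finds a barrier in electronic energy above the minimum at the reactant end of the path at B3LYP-D3(BJ)/def2-SVP in the gas phase that comes to 40.0 kcal/mol, and beside it stands a barrier in electronic energy above the minimum at the reactant end of the path at ωB97M-V/def2-TZVP//B3LYP-D3(BJ)/def2-SVP in the gas phase that comes to 45.7 kcal/mol. On the height, the blind forecast of 40.0 kcal/mol for the barrier in electronic energy above the minimum at the reactant end of the path at B3LYP-D3(BJ)/def2-SVP in the gas phase is exactly the calculated value and counts as a hit.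

Do the two breaking bonds change together or one after the other? C4-O6 is further along than C7-C3 at the transition state. C4-O6 is half changed at 40% of the stretch of the path in which the bonds change, and C7-C3 is half changed at 62% of that stretch. Turning to the sequence, the blind forecast that C4-O6 would change before C7-C3 along the path holds: along the path C4-O6 changes before C7-C3. The forecast that the path would run in one stage holds: along the path the bonds change in one stage.

Past the saddle point, the same two bonds are again the ones to look at. At 98% of the stretch of the path in which the bonds change the electronic energy at B3LYP-D3(BJ)/def2-SVP in the gas phase is 19.1 kcal/mol above the minimum at the reactant end of the path, with C7-C3 at 2.33 Å (bond order 0.09), C4-O6 at 2.51 Å (0.02). The point at 98% of that stretch is not the path's end: its energy stands 19.2 kcal/mol above the minimum at the product end of the path. The step has a reaction energy in electronic energy between the minima at the two ends of the path at B3LYP-D3(BJ)/def2-SVP in the gas phase that comes to -0.1 kcal/mol.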